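Here is the step as drawn: `C/[N:2]=[C:7](\C)[CH-:5][N+:6]#[C:3]C1CC1>>C[n:2]1[c:7](C)[cH:5][n:6][c:3]1C1CC1`. C3 carries a cyclopropyl ring and sits in a triple bond to N6, which bears the formal plus charge. N2 carries a methyl group and sits in a double bond to C7, and C7 carries a methyl group of its own. Between C7 and N6 stands C5, a carbon with one hydrogen and the formal minus charge. N2 and C3 are the two ends of the chain N2, C7, C5, N6, C3, so joining them closes a ring.

The step drawn here, read from left to right, is a ring closure of a C-imidoyl nitrile ylide to an imidazole.

The product has a five-membered ring. The one new bond is C3-N2, and no bond breaks as drawn. The rest is a reshuffle: with the ring written in alternating bonds, C5-C7 rises to a double bond, C7-N2 drops to a single bond, and C3-N6 goes from a triple bond to a double bond.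

Charges are IAO charges and bond orders are Wiberg bond orders in the IAO basis, at B3LYP-D3(BJ)/def2-SVP. How close do the two ends come at the top of the climb? How much of the new bond is there at that point, and where does the reshuffle stand? Does charge pass between N2 and C3 on the way up?

The optimised structure has C3-N2 at 2.60 Å at the transition state, set against C3-N2 at 1.38 Å at the product end of the path. The new bond shows a bond order of 0.18 for C3-N2 at the transition state, and C3-N2 has covered 9% of the way to its product bond order. For the neighbouring bonds, the calculation has a bond order of 1.16 for C5-C7, a bond order of 2.02 for C3-N6 and a bond order of 1.70 for C7-N2. On the charge question, C3 carries a charge of 0.03 e on C3 at the reactant end of the path and a charge of 0.08 e on C3 at the transition state. N2 carries a charge of -0.34 e on N2 at the reactant end of the path and a charge of -0.34 e on N2 at the transition state. The saddle point is early.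

How high is that top, then, and how much does the answer depend on the method? Energies are given in free energy (harmonic, 1 M) at ωB97M-V/def2-TZVP//B3LYP-D3(BJ)/def2-SVP in the gas phase, unless something else is named, and a barrier is counted from the minimum at the reactant end of the path. The barrier in free energy (harmonic, 1 M) above the minimum at the reactant end of the path in the gas phase, always with the saddle point and the minima on both sides as optimised at B3LYP-D3(BJ)/def2-SVP, comes to 2.8 kcal/mol at B3LYP-D3(BJ)/def2-SVP, 3.3 kcal/mol at M06-2X/def2-TZVP, 2.5 kcal/mol at PBE0-D3(BJ)/def2-TZVP, 2.3 kcal/mol at ωB97X-D/6-311+G(d,p) and 1.9 kcal/mol at ωB97M-V/def2-TZVP.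

A chemist choosing a solvent will ask next what a surrounding medium does to this climb. Going from the gas phase to the SMD (solvation model based on density) continuum model of acetonitrile at B3LYP-D3(BJ)/def2-SVP, in electronic energy, moves the barrier, counted from the reactant at its lowest located minimum, by 0.1 kcal/mol, which counts as about the same. For the other solvent on hand, going from the gas phase to the SMD (solvation model based on density) continuum model of toluene at B3LYP-D3(BJ)/def2-SVP, in electronic energy, moves the barrier, counted from the reactant at its lowest located minimum, by 0.1 kcal/mol, which counts as about the same.

Where does the step end? The path to the imidazole closes with a reaction energy of -62.6 kcal/mol in free energy (harmonic, 1 M) between the minima at the two ends of the path at ωB97M-V/def2-TZVP//B3LYP-D3(BJ)/def2-SVP in the gas phase.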